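`CC[C:5]#[N+:2][CH2-:9].C[Si](C)(C)[C:4]#[CH:7]>>CC[C:5]1=[N:2][CH2:9][C:4]([Si](C)(C)C)=[CH:7]1`

`CC[C:5]#[N+:2][CH2-:9].CC(C)(C)[C:4]#[CH:7]>>CC[C:5]1=[N:2][CH2:9][C:4](C(C)(C)C)=[CH:7]1`

Taken from left to right as drawn, each of the two reactions is a 1,3-dipolar cycloaddition of a nitrile ylide to an alkyne.

Same in both: the left-hand side holds the nitrile ylide, with an ethyl group on C5, C5 bonded to N2 and N2 to the methylene end C9, plus a terminal alkyne, C4 triply bonded to C7, with a hydrogen on C7. The right-hand side of each is a single molecule, a five-membered ring running C5, N2, C9, C4, C7. New on the right, in both reactions: C5-C7 and C9-C4. No bond is gone outright. C7-C4, triple on the left, is a double bond on the right, and the ylide's carbon-nitrogen triple bond is a double bond there as well. The one change between members is the group on C4. In the trimethylsilyl member it is the trimethylsilyl group, attached through silicon; in the tert-butyl member it is the tert-butyl group, attached through its central carbon. Either way the group sits right on an atom whose bonds change: on the left on alkyne carbon C4, on the right on ring carbon C4, which carries the new bond to C9 and the double bond to C7.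

Two reaction energies within 1.0 kcal/mol of each other are too close to call; otherwise the more negative one is named as the lower; only the level changes; the reaction energies stay electronic and in the gas phase; one definition serves both members: right-hand side less left-hand side, taken between the separate, relaxed molecules of the two sides; the four numbers rest on the structures optimised at B3LYP-D3(BJ)/def2-SVP.

At B3LYP-D3(BJ)/def2-SVP, -88.1 kcal/mol is computed as the reaction energy of the trimethylsilyl member, -93.2 kcal/mol as that of the tert-butyl member; the two differ by 5.1 kcal/mol, with the tert-butyl member the lower.

Taken at ωB97M-V/def2-TZVP, the reaction energy is -90.2 kcal/mol in the trimethylsilyl member's case and -96.5 kcal/mol in the tert-butyl member's, so that the tert-butyl member lies 6.3 kcal/mol lower.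

The difference, the tert-butyl member's reaction energy less the trimethylsilyl member's, is what a formal exchange would cost or give: the tert-butyl member's reaction forwards together with the trimethylsilyl member's backwards.

Between B3LYP-D3(BJ)/def2-SVP and ωB97M-V/def2-TZVP the shifts in reaction energy are -2.1 kcal/mol for the trimethylsilyl member, -3.3 kcal/mol for the tert-butyl member; the difference reads -5.1 kcal/mol at B3LYP-D3(BJ)/def2-SVP and -6.3 kcal/mol at ωB97M-V/def2-TZVP and so changes by 1.2 kcal/mol.

Within the class (330 counted pairs from 305 reactions), by size, reaction energies shift by 2.9 kcal/mol in the median and differences change by 0.4 kcal/mol; eight in ten differences change by no more than 0.7 kcal/mol; 193 pairs can be ranked at B3LYP-D3(BJ)/def2-SVP, and at ωB97M-V/def2-TZVP the ranking is unchanged in 174, reversed in none and lost, as too close, in 19; the pairs counted for the class include this pair.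

Given a further pair from this class, take the difference at ωB97M-V/def2-TZVP to be its value at B3LYP-D3(BJ)/def2-SVP: within 0.7 kcal/mol of that value eight times out of ten; of the 193 ranked pairs the ranking survives in 174; single reaction energies are shifted at least twice as much, 2.9 kcal/mol against 0.4 kcal/mol in the median; the counts compare one setting with the other and give no verdict on either level.

The rule, applied to this pair, misses by 1.2 kcal/mol, outside the 0.7 kcal/mol allowed; the tert-butyl member stays the lower member, at B3LYP-D3(BJ)/def2-SVP and at ωB97M-V/def2-TZVP.

How often such an estimate holds was counted on some computed cases of the class; for further cases it may hold less often.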